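`C=C[O-:1].C[C:4](=[CH2:5])[C:3](C)=[O:7]`

The oxygen O1 of the anion `C=C[O-]` carries the formal negative charge and is bonded to a vinyl group. In the ketone `[CH2:5]=[C:4](C)[C:3](C)=[O:7]` the methylene end C5 is double-bonded to C4, C4 bears a methyl group, and C4 is joined to C3, which bears a second methyl group and the carbonyl oxygen O7. As drawn, the step is `C=C[O-:1].C[C:4](=[CH2:5])[C:3](C)=[O:7]>>C=C[O:1][CH2:5]/[C:4](C)=[C:3](/C)[O-:7]`. One new bond is drawn: O1-C5 forms. C5-C4 drops to a single bond, C4-C3 rises to a double bond and C3-O7 drops to a single bond, and the negative charge now stands on O7. The step drawn here, read from left to right, is a conjugate addition to an unsaturated carbonyl compound.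

The forecaster reasoned that O1 would be a weaker donor than a plain alkoxide, with the charge delocalized onto the vinyl carbon. It expected this to make the barrier somewhat higher than for a simple alkoxide adding to an enone. The terminal position of C5 should help the approach. The forecaster thought that the methyl group on C4 would push electron density into the alkene and raise the barrier a little further. The forecaster assumed that the medium would solvate the charge well at both ends, so that no large desolvation penalty should arise at the transition state. For the reaction energy, the forecaster reasoned that a sigma bond would replace a pi bond and, probably mistakenly, that the new enolate would be better stabilised than the starting one (in solution, an alkyl-substituted ketone enolate is usually more basic and less stabilised than the enolate of acetaldehyde). It expected a downhill step, with the gain limited by the lost conjugation in the nucleophile and by the new tetrasubstituted alkene.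

The reasoning now needs energies. Barriers are counted from the separated molecules; the geometries were optimised in that medium too; unless something else is named they are given in electronic energy, in a conductor-like polarizable continuum model of dimethyl sulfoxide, at ωB97M-V/def2-TZVP//B3LYP-D3(BJ)/ma-def2-SVP (with p functions on hydrogen). The calculation assigns the saddle point a barrier in electronic energy above the separated molecules at ωB97M-V/def2-TZVP//B3LYP-D3(BJ)/ma-def2-SVP (with p functions on hydrogen) in a conductor-like polarizable continuum model of dimethyl sulfoxide that comes to 8.1 kcal/mol. The blind forecast of 13.0 kcal/mol for the barrier in electronic energy above the separated molecules at ωB97M-V/def2-TZVP//B3LYP-D3(BJ)/ma-def2-SVP (with p functions on hydrogen) in a conductor-like polarizable continuum model of dimethyl sulfoxide came out 4.9 kcal/mol too high.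

Starting from this bare electronic energy, the kinds of energy can be taken in turn. The first of them brings in the zero-point term, with a barrier in electronic energy with zero-point energy above the separated molecules at ωB97M-V/def2-TZVP//B3LYP-D3(BJ)/ma-def2-SVP (with p functions on hydrogen) in a conductor-like polarizable continuum model of dimethyl sulfoxide that comes to 9.7 kcal/mol. The enthalpy of activation is the enthalpy difference between the transition state and the starting point, which includes zero-point and thermal energy along with the pressure-volume term. The step then has a barrier in enthalpy above the separated molecules at ωB97M-V/def2-TZVP//B3LYP-D3(BJ)/ma-def2-SVP (with p functions on hydrogen) in a conductor-like polarizable continuum model of dimethyl sulfoxide that comes to 9.2 kcal/mol. Free energy comes next, and its harmonic form gives a barrier in free energy (harmonic, 1 atm) above the separated molecules at ωB97M-V/def2-TZVP//B3LYP-D3(BJ)/ma-def2-SVP (with p functions on hydrogen) in a conductor-like polarizable continuum model of dimethyl sulfoxide that comes to 21.0 kcal/mol. Treating the low modes after Grimme leads to a barrier in free energy (low modes after Grimme, 1 atm) above the separated molecules at ωB97M-V/def2-TZVP//B3LYP-D3(BJ)/ma-def2-SVP (with p functions on hydrogen) in a conductor-like polarizable continuum model of dimethyl sulfoxide that comes to 21.5 kcal/mol. A change of standard state brings a barrier in free energy (harmonic, 1 M) above the separated molecules at ωB97M-V/def2-TZVP//B3LYP-D3(BJ)/ma-def2-SVP (with p functions on hydrogen) in a conductor-like polarizable continuum model of dimethyl sulfoxide that comes to 19.1 kcal/mol in the harmonic treatment. The same change brings a barrier in free energy (low modes after Grimme, 1 M) above the separated molecules at ωB97M-V/def2-TZVP//B3LYP-D3(BJ)/ma-def2-SVP (with p functions on hydrogen) in a conductor-like polarizable continuum model of dimethyl sulfoxide that comes to 19.7 kcal/mol with the low modes after Grimme.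

All these counts begin at the separated molecules. The two partners also form a complex, which offers a second starting point. From this complex, the calculation reports a barrier in electronic energy above the complex of the two partners at ωB97M-V/def2-TZVP//B3LYP-D3(BJ)/ma-def2-SVP (with p functions on hydrogen) in a conductor-like polarizable continuum model of dimethyl sulfoxide that comes to 9.7 kcal/mol. The corresponding free-energy count arrives at a barrier in free energy (low modes after Grimme, 1 atm) above the complex of the two partners at ωB97M-V/def2-TZVP//B3LYP-D3(BJ)/ma-def2-SVP (with p functions on hydrogen) in a conductor-like polarizable continuum model of dimethyl sulfoxide that comes to 12.0 kcal/mol.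

The step has a reaction energy in electronic energy between the minima at the two ends of the path at ωB97M-V/def2-TZVP//B3LYP-D3(BJ)/ma-def2-SVP (with p functions on hydrogen) in a conductor-like polarizable continuum model of dimethyl sulfoxide that comes to 3.6 kcal/mol. The calculation also yields a reaction energy in electronic energy between the minima at the two ends of the path at B3LYP-D3(BJ)/ma-def2-SVP (with p functions on hydrogen) in a conductor-like polarizable continuum model of dimethyl sulfoxide that comes to 5.4 kcal/mol. The two sides show a reaction energy in electronic energy between the separate, relaxed molecules of the two sides at ωB97M-V/def2-TZVP//B3LYP-D3(BJ)/ma-def2-SVP (with p functions on hydrogen) in a conductor-like polarizable continuum model of dimethyl sulfoxide that comes to 2.0 kcal/mol. As to where the step leads, the blind forecast of -7.0 kcal/mol for the reaction energy in electronic energy between the separate, relaxed molecules of the two sides at ωB97M-V/def2-TZVP//B3LYP-D3(BJ)/ma-def2-SVP (with p functions on hydrogen) in a conductor-like polarizable continuum model of dimethyl sulfoxide came out 9.0 kcal/mol too low.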